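In `CCC[C:5]([CH:7]=[CH2:6])=[CH2:3].FC[CH:2]=[O:9]>>CCC[C:5]1=[CH:7][CH2:6][C@H:2](CF)[O:9][CH2:3]1`, two new bonds have to be made, C6-C2 and C3-O9. The rest of the bookkeeping lies in bonds that are already there, and each pair of atoms bonded on the left stays bonded on the right. C2-O9 drops to a single bond, as do C5-C3 and C6-C7, while C7-C5 rises to a double bond. C2, the carbonyl carbon, carries the fluoromethyl group, and C5 carries the propyl chain. The product ring has six atoms, C2, O9, C3, C5, C7 and C6, and its double bond is C7-C5. The step drawn here, read from left to right, is a hetero-Diels-Alder reaction of a diene with a heterodienophile.

One set of geometries serves this whole discussion: the saddle point and the minima on both sides were optimised at B3LYP-D3(BJ)/def2-SVP in the gas phase, and every other level named here is a single point on those geometries. At the saddle point the reacting atoms form a ring of six atoms, and its shape is endo. How high does that saddle point stand at each level? And how far does each single-point level lie from the geometry's own level?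

What follows is electronic energy at B3LYP-D3(BJ)/def2-SVP in the gas phase, with each barrier counted from the separated molecules, wherever nothing else is named. At the geometry's own level the calculation gives a 14.2 kcal/mol barrier in electronic energy above the separated molecules at B3LYP-D3(BJ)/def2-SVP in the gas phase. The first of three single points comes to a 22.0 kcal/mol barrier in electronic energy above the separated molecules at B3LYP/6-31G(d)//B3LYP-D3(BJ)/def2-SVP in the gas phase. On the same basis set, the next single point comes to a 16.8 kcal/mol barrier in electronic energy above the separated molecules at M06-2X/6-31G(d)//B3LYP-D3(BJ)/def2-SVP in the gas phase. The third, with another functional and another basis set, stands at a 16.9 kcal/mol barrier in electronic energy above the separated molecules at PBE0-D3(BJ)/def2-TZVP//B3LYP-D3(BJ)/def2-SVP in the gas phase.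

What of the two ends of the step, product against reactants? The geometry's own level returns a -31.6 kcal/mol reaction energy in electronic energy between the separate, relaxed molecules of the two sides at B3LYP-D3(BJ)/def2-SVP in the gas phase. The first single point gives a -26.1 kcal/mol reaction energy in electronic energy between the separate, relaxed molecules of the two sides at B3LYP/6-31G(d)//B3LYP-D3(BJ)/def2-SVP in the gas phase. Next comes a -37.7 kcal/mol reaction energy in electronic energy between the separate, relaxed molecules of the two sides at M06-2X/6-31G(d)//B3LYP-D3(BJ)/def2-SVP in the gas phase. The third single point yields a -34.2 kcal/mol reaction energy in electronic energy between the separate, relaxed molecules of the two sides at PBE0-D3(BJ)/def2-TZVP//B3LYP-D3(BJ)/def2-SVP in the gas phase.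

Back to the saddle point, with each single point set against the geometry's own level, in the same order as before. Going from B3LYP-D3(BJ)/def2-SVP to B3LYP/6-31G(d)//B3LYP-D3(BJ)/def2-SVP, in electronic energy in the gas phase, raises the barrier, counted from the separated molecules, by 7.8 kcal/mol. Next, going from B3LYP-D3(BJ)/def2-SVP to M06-2X/6-31G(d)//B3LYP-D3(BJ)/def2-SVP, in electronic energy in the gas phase, raises the barrier, counted from the separated molecules, by 2.6 kcal/mol. Finally, going from B3LYP-D3(BJ)/def2-SVP to PBE0-D3(BJ)/def2-TZVP//B3LYP-D3(BJ)/def2-SVP, in electronic energy in the gas phase, raises the barrier, counted from the separated molecules, by 2.7 kcal/mol.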